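What happens when these two ketenes react, and how far does the barrier of the step shift between two kinds of calculation?

Let us start with the groups on the reacting atoms, which can be read off the reaction as drawn: `O=[C:5]=[CH:9]F.O=[C:3]=[CH:1]C(F)(F)F>>O=[C:5]1[C@@H:9](F)[C:3](=O)[C@@H:1]1C(F)(F)F`. The step drawn here, read from left to right, is a [2+2] cycloaddition of two ketenes to a cyclobutane-1,3-dione.

Take the molecule `O=[C:5]=[CH:9]F`. Its chain runs from the oxygen through C5 to C9. C5 carries that oxygen, and C9 bears one hydrogen and one fluorine atom, so a fluorine sits on a reacting carbon itself. The second molecule, `O=[C:3]=[CH:1]C(F)(F)F`, has the same kind of chain, running from its oxygen through C3 to C1. C3 carries the oxygen, and C1 bears one hydrogen and a trifluoromethyl group. The three fluorine atoms of that group are bonded to a carbon next to C1, and that carbon has no bond on the list of changes.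

Each molecule thus brings one carbon with oxygen on it, C5 or C3, and one carbon with a substituent on it, C9 or C1. The labels show how they pair. C9-C3 forms, and C5-C1 forms, so each new bond joins a carbon with a substituent to a carbon with oxygen. C9-C5 drops to a single bond, and C1-C3 drops to a single bond. Neither carbon-oxygen double bond changes as drawn.

The product has a new four-membered ring, in which the carbonyl carbons C5 and C3 are separated by C9 on one side and C1 on the other. C9 now bears its fluorine and hydrogen as a ring carbon, C1 its trifluoromethyl group and hydrogen, and the drawing gives each of the two a defined configuration.

Gas phase, electronic energies, barriers from the separated molecules; the geometries come from B3LYP-D3(BJ)/def2-SVP. This step's barrier is 17.3 kcal/mol at M06-2X/def2-TZVP and 16.5 kcal/mol at ωB97M-V/def2-TZVP: it moves by -0.8 kcal/mol. For that change the class's median is -0.4 kcal/mol over 99 steps computed alike; eight of ten lie between -1.3 kcal/mol and +0.2 kcal/mol; this step lies inside that span. The class's median move, -0.4 kcal/mol, is small: what counts on a next step of this class computed alike is the allowance: the barrier at M06-2X/def2-TZVP with the median added came within 0.9 kcal/mol of the barrier at ωB97M-V/def2-TZVP in eight of ten or more of these steps. For this step too the sum came within the allowance: 16.9 kcal/mol, 0.4 kcal/mol from its barrier at ωB97M-V/def2-TZVP.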